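`C[CH:9]=[N+:3]=[N-:1].c1ccc(N=[C:7]=[S:4])cc1`

Let us begin with the ring of five atoms in which the bonds change: C9, N3, N1, S4 and C7. We put the reaction on the board: `C[CH:9]=[N+:3]=[N-:1].c1ccc(N=[C:7]=[S:4])cc1>>C[C@@H:9]1[N:3]=[N:1][S:4]/[C:7]1=N/c1ccccc1`. The step drawn here, read from left to right, is a 1,3-dipolar cycloaddition of a diazo compound to an isothiocyanate.

Read the left side. In the diazo compound, C9 carries a methyl group and a hydrogen and is doubly bonded to N3, and N3, with a formal positive charge, is joined to N1, which has a formal negative charge. In the isothiocyanate, C7 stands between S4 and a nitrogen that bears the phenyl ring, with a double bond to each. Now read the right side. C9 and C7 are joined, N1 and S4 are joined, and the chain C9, N3, N1, S4, C7 has closed into a ring. Two bonds form, C9-C7 and N1-S4. C9-N3 drops to a single bond, and C7-S4 drops to a single bond. The nitrogen with the phenyl ring stays outside the ring, doubly bonded to C7.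

We fix our terms now. The bond orders are of Wiberg's kind, in the IAO basis and the charges are IAO charges. Energies are given in electronic energy at B3LYP-D3(BJ)/def2-SVP in the gas phase and a barrier is counted from the complex of the two partners, unless something else is named.

C9 and C7 are the atoms to look at here, with N1 and S4 beside them: the point at 25% of the stretch of the path in which the bonds change has an electronic energy at B3LYP-D3(BJ)/def2-SVP in the gas phase of 17.6 kcal/mol above the complex of the two partners, with 2.13 Å for C9-C7 (bond order 0.33), 2.82 Å for N1-S4 (0.12).

Where does the transition state lie? The transition state lies at 33% of the stretch of the path in which the bonds change. How high does it stand? The calculation gives an 18.8 kcal/mol barrier above the complex of the two partners, in electronic energy at B3LYP-D3(BJ)/def2-SVP in the gas phase. Beside it stands an 18.8 kcal/mol barrier above the complex of the two partners, in electronic energy at ωB97M-V/def2-TZVP//B3LYP-D3(BJ)/def2-SVP in the gas phase.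

Which of the two forming bonds has come further there? At the transition state, N1-S4 is less advanced than C9-C7. How far along are the two forming bonds at the transition state? At the transition state the two forming bonds stand, on average, at 35% of their change in bond order; under 40% counts as early and over 60% as late, so it is early; the per cent of the stretch measures something else, the place on the way.

Do C9-C7 and N1-S4 change together or one after the other? Along the path C9-C7 changes before N1-S4. The path has a single stage. At what place in the stretch does each bond reach the middle of its change? C9-C7 is half changed at 33% of the stretch of the path in which the bonds change, and N1-S4 is half changed at 58% of that stretch.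

Now we return to N1 and S4, with C9 and C7 beside them: the point at 74% of the stretch of the path in which the bonds change has an electronic energy at B3LYP-D3(BJ)/def2-SVP in the gas phase of 4.8 kcal/mol above the complex of the two partners, with 1.57 Å for C9-C7 (bond order 0.91), 2.32 Å for N1-S4 (0.61). The path goes on beyond the point at 74% of that stretch: the energy there is still 7.9 kcal/mol above the minimum at the product end of the path. The step has a reaction energy that comes to -3.1 kcal/mol between the minima at the two ends of the path, in electronic energy at B3LYP-D3(BJ)/def2-SVP in the gas phase. With the geometries unchanged, a better level, ωB97M-V/def2-TZVP, gives this step a reaction energy of -13.0 kcal/mol.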